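Problem. Take the reaction `C[CH:6]=[O:3].N[O:1][CH2:4][CH3:9]>>[CH2:9]=[CH2:4].C[CH:6]([OH:3])[O:1]N`, in which `CC=O` and `CCON` give `C=C` and `CC(O)ON`. How high is the barrier, and what is the reaction energy? The convention for the answer comes next. The RGD1 data set reports no path followed from this saddle point at a DFT level; it assigned the saddle point to this reaction with a trained classifier. The saddle point and the energies are the set's: electronic energies at B3LYP-D3/TZVP in the gas phase, each side as the set optimised it, each molecule on its own. Ours, at B3LYP-D3(BJ)/def2-SVP on the set's geometries, are the bond orders (Wiberg, IAO basis) and the IAO charges.

I read the structures. In the reactants O1 carries the ethyl group through C4, and H9 sits on C9, the methyl end of that group. In the products O1 is bonded to C6 and the former H9 to O3. So two bonds form, O1-C6 and H9-O3. Two bonds break, C9-H9 and C4-O1. C6-O3 drops to a single bond. C4-C9 rises to a double bond, and that gives the ethene.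

I count the reacting atoms: O1, C6, O3, H9, C9, C4. They close a ring of six atoms at the transition state. Good.

What does that ring look like? The optimised saddle point has O1-C6 at 1.65 Å and H9-O3 at 1.34 Å and C9-H9 at 1.31 Å and C4-O1 at 1.93 Å at the transition state.

How far has each forming bond changed there? In shares of bond order, O1-C6 has made 67% of its change in bond order, and H9-O3 has made 41% of its change in bond order. And the breaking bonds? Here C9-H9 has made 47% of its change in bond order, and C4-O1 has made 55% of its change in bond order.

Where does that place the saddle point between the two sides? I take the mean: on average the four forming and breaking bonds stand at 52% of their change in bond order. On its position, this is a central transition state.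

Now the height. Four bonds are being exchanged at once. What does that cost? The calculation finds a barrier of 46.4 kcal/mol above the separate reactants.

What is the balance between the sides? The computed value is a reaction energy of 2.9 kcal/mol.

And the way back? For the back reaction I have a 43.5 kcal/mol reverse barrier above the separate products.

The answer: a barrier of 46.4 kcal/mol above the separate reactants at B3LYP-D3/TZVP; a reaction energy of 2.9 kcal/mol at B3LYP-D3/TZVP.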